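Let us take this case from the forecaster's chair. What could the forecaster see? Only the drawn structures, the list of bonds that change, and the question asked. What stayed hidden? Every number of the calculation.

Here is the open chain, `C/[C:1](N)=[CH:8]/[N:5]=[C:2](\C)O`, and here is what it becomes, `C[C:1]1(N)[CH:8]=[N:5][C:2]1(C)O`. Follow the labels with me. C1 bears a methyl group and an amino group and is doubly bonded to C8. C8 is singly bonded to N5, and N5 is doubly bonded to C2, which bears a methyl group and a hydroxy group. In the product the two ends of that chain are joined, so a ring of four atoms closes. C2-C1 forms. C1-C8 drops to a single bond, C8-N5 rises to a double bond, and C2-N5 drops to a single bond.

How did the forecaster get from this to its guesses? The forecaster reasoned that the open chain should be held down in energy by delocalization running from the amino group through both double bonds to the hydroxy end. It reasoned that ring closure would give this up, and that the small ring would add a cost of its own. The forecaster concluded that the product should lie above the reactant. From there it expected a high barrier. It reasoned that a step of this kind should have a transition state close to the product in character, so the forecaster expected a C2-C1 distance already short at that point.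

Now the calculation, geometry first. How close have the two ends come? The saddle point shows a C2-C1 distance of 2.16 Å at the transition state, and the closed ring holds a C2-C1 distance of 1.60 Å at the product end of the path. Before you look at how far the bonding has gone, a word on the measure: bond orders are Wiberg bond orders in the IAO basis and charges are IAO charges, at B3LYP-D3(BJ)/def2-SVP. The calculation gives a bond order of 0.42 for C2-C1 at the transition state, and C2-C1 has made 45% of its change in bond order. Around the rest of the ring it gives a bond order of 1.27 for C1-C8, a bond order of 1.60 for C8-N5 and a bond order of 1.23 for C2-N5. As for the course of the path, the path runs in one stage.

Next you need energies, and with them a convention: barriers are counted from the minimum at the reactant end of the path; unless something else is named they are given in electronic energy, in the gas phase, at M06-2X/def2-TZVP//B3LYP-D3(BJ)/def2-SVP. How high is the climb? The calculation gives a barrier of 53.6 kcal/mol in electronic energy above the minimum at the reactant end of the path at M06-2X/def2-TZVP//B3LYP-D3(BJ)/def2-SVP in the gas phase. What does the choice of functional do to that figure? You can see it directly: on this one geometry the barrier in electronic energy above the minimum at the reactant end of the path in the gas phase comes to 52.3 kcal/mol at B3LYP-D3(BJ)/def2-SVP, 51.1 kcal/mol at ωB97M-V/def2-TZVP and 53.6 kcal/mol at M06-2X/def2-TZVP. And where does the ring end up against the chain? The calculation gives a reaction energy of 22.3 kcal/mol in electronic energy between the minima at the two ends of the path at M06-2X/def2-TZVP//B3LYP-D3(BJ)/def2-SVP in the gas phase.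

That leaves the guesses, one at a time. On the length of the new bond: the blind forecast of 2.15 Å for C2-C1 at the transition state came out 0.01 Å too short, which counts as a hit. On the character of the saddle point: the blind forecast that the transition state would be late does not hold: the transition state is central. On the height of the climb: the blind forecast of 42.0 kcal/mol for the barrier in electronic energy above the minimum at the reactant end of the path at M06-2X/def2-TZVP//B3LYP-D3(BJ)/def2-SVP in the gas phase came out 11.6 kcal/mol too low.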